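Start with what sits on the reacting atoms in this reaction: `Br[C:5]#[N+:8][O-:3].C[N:1](C)/[CH:6]=[CH:4]/C=O>>C[N:1](C)[C@@H:6]1[C:5](Br)=[N:8][O:3][C@H:4]1C=O`. The step drawn here, read from left to right, is a 1,3-dipolar cycloaddition of a nitrile oxide to an alkene.

What do you see in the nitrile oxide? Bromine sits on C5, C5 is triply bonded to N8, and N8 is bonded to O3. N8 bears the formal positive charge and O3 the formal negative one, and the molecule as a whole is neutral. And in the alkene? The double bond runs between C6 and C4, and each of these two carbons carries one hydrogen. C6 bears a dimethylamino group, attached through N1, with both methyl groups on that nitrogen. C4 bears an aldehyde group. The carbon of the aldehyde group takes no part in the bond changes, and neither does either methyl carbon.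

Which atoms meet, then? Two new bonds form: C5-C6 and O3-C4. You can read from this that C5 of the nitrile oxide joins the alkene carbon with the dimethylamino group, and O3 joins the alkene carbon with the aldehyde group. In the same step, the triple bond C5-N8 drops to a double bond, and the double bond C6-C4 drops to a single bond.

What is new in the product? It holds a ring of five atoms, C5, N8, O3, C4 and C6, and it has no formal charges. C5 keeps its bromine, and C6 and C4 are now drawn as stereocentres.

Both barriers are electronic energies in the gas phase, counted from the separated molecules, on geometries from B3LYP-D3(BJ)/def2-SVP. The barrier of this step: 19.8 kcal/mol at M06-2X/def2-TZVP; 15.7 kcal/mol at ωB97M-V/def2-TZVP; the move, -4.1 kcal/mol. Of its class 1,453 steps are computed alike: for them that move has a median of -3.1 kcal/mol, and eight of ten lie between -3.7 kcal/mol and -2.2 kcal/mol: this step lies under the lower end of that span. The barrier at M06-2X/def2-TZVP with the class's median added came within 0.9 kcal/mol of the barrier at ωB97M-V/def2-TZVP in eight of ten or more of these steps: allow for as much on a next step of the class. This step's own sum, 16.7 kcal/mol, misses its barrier at ωB97M-V/def2-TZVP by 1.0 kcal/mol: more than the allowance.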